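`C/C(O)=[C:3](O)\[C:5]([OH:9])=[C:8](/C)N`

What bonds change in this rearrangement of an open-chain diene, and what barrier does the calculation give it? Hydroxyl groups sit on C3 and on C5, where O9 is the hydroxyl oxygen, and C8, at one end of the diene, carries a methyl group and an amino group. At the other end, double-bonded to C3, stands an unlabelled carbon with its own methyl and hydroxyl groups. C3 and C5 are joined by the single bond at the centre of the diene, and C5 is double-bonded to C8. No hydrogen sits on any of the four diene carbons. The reaction as drawn is `C/C(O)=[C:3](O)\[C:5]([OH:9])=[C:8](/C)N>>[H]/[O+:9]=[C-:5]/[C:8](C)(N)/[C:3](O)=C(\C)O`. A carbon-carbon bond forms, a carbon-carbon bond breaks, a carbon-oxygen single bond becomes a double bond and a carbon-carbon double bond becomes a single bond: this step and the other members of its class, steps that start from one molecule, taken from a public data set and computed anew, share this pattern of bonds. Of a structure only the changing bonds, and which of them have an atom in common, decide on membership; 10 non-hydrogen atoms is the largest member's size. In this step C3-C5 breaks and C3-C8 forms, so the unit made up of C3 and its double-bonded partner passes from C5 to the neighbouring C8. C5-C8 drops to a single bond, and C5-O9 rises to a double bond. At the saddle point three of the four labelled atoms form a ring, and the other lies outside it. New in the product is C8 with four single bonds: to its methyl group, its amino group, C3 and C5. C5 now has two neighbours, C8 and O9, and bears a formal negative charge, while O9, bonded to its hydrogen, bears a formal positive charge. Gas phase, electronic energies, barriers from the minimum at the reactant end of the path; the geometries come from B3LYP-D3(BJ)/def2-SVP. At M06-2X/def2-TZVP this step's barrier is 59.0 kcal/mol, at ωB97M-V/def2-TZVP 57.7 kcal/mol: a move by -1.3 kcal/mol. The 73 steps of its class computed alike show -1.0 kcal/mol in the median for that change, eight of ten between -1.7 kcal/mol and 0.0 kcal/mol: this step lies inside that span. Take the barrier at M06-2X/def2-TZVP of a next step computed alike and add the median of its class; the barrier at ωB97M-V/def2-TZVP should lie within 1.0 kcal/mol of that: eight of ten or more of the counted steps lay inside. With nothing added this step's barriers at M06-2X/def2-TZVP and at ωB97M-V/def2-TZVP lie 1.3 kcal/mol apart; with the median added the sum reads 58.0 kcal/mol and misses by 0.3 kcal/mol: within the allowance. This step is itself among the 73 steps counted.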